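`CC[C:4](=[O:8])[CH:2]=[C:7]=[O:1].[CH:9]#[CH:5]`

An ethyl group and the carbonyl oxygen O8 sit on C4, and one hydrogen sits on the neighbouring C2, in the reaction as drawn: `CC[C:4](=[O:8])[CH:2]=[C:7]=[O:1].[CH:9]#[CH:5]>>CC[c:4]1[o:8][cH:9][cH:5][c:7](=[O:1])[cH:2]1`. The step drawn here, read from left to right, is a [4+2] cycloaddition of an alpha-oxoketene with an alkyne to a 4H-pyran-4-one. The alpha-oxoketene is an open chain. C4 carries the ethyl group and the ketone oxygen O8, and a single bond joins C4 to C2. A double bond joins C2 to C7, and a second double bond joins C7 to O1, so that C2, C7 and O1 make up the ketene unit. C7 bears neither a hydrogen nor a carbon group beyond C2. The alkyne is the unsubstituted parent: a triple bond joins C9 to C5, and each of these carbons bears one hydrogen and nothing else. Neither molecule carries a formal charge. The four atoms O8, C4, C2 and C7 form a chain whose two ends, O8 and C7, face the two carbons of the alkyne in the drawn connectivity. O8-C9 forms, a new bond from the ketone oxygen to one alkyne carbon. C7-C5 forms, a new bond from the ketene carbon to the other alkyne carbon. No bond breaks in the drawn step. O8-C4 drops to a single bond, C2-C7 drops to a single bond, and C4-C2 rises to a double bond. C9-C5 changes from a triple bond to a double bond. New in the product is a six-membered ring of O8, C4, C2, C7, C5 and C9, in which O8 is the ring oxygen, C4 bears the ethyl group, C7 bears the carbonyl oxygen O1, and C2, C5 and C9 each bear one hydrogen. Counted from the separated molecules; in this class two molecules meet at the saddle point; all at B3LYP-D3(BJ)/def2-SVP in the gas phase, the geometries and harmonic frequencies too. Added here is the change in zero-point energy, the energy that a molecule's vibrations keep even at absolute zero. This reaction's barrier: 14.9 kcal/mol in electronic energy, 16.2 kcal/mol with zero-point energy; the correction is +1.3 kcal/mol. Four in five of 239 counted reactions of the class show a correction from +0.7 kcal/mol to +1.3 kcal/mol, median +1.0 kcal/mol. Among these reactions a correction of +1.0 kcal/mol brought the electronic barrier to the one with zero-point energy, within a margin of 0.3 kcal/mol, in at least four cases in five. Here: 15.9 kcal/mol by the sum, 16.2 kcal/mol by the calculation: 0.3 kcal/mol apart, inside the margin. B3LYP-D3(BJ)/def2-SVP puts this step's electronic barrier too low: on the same geometries ωB97M-V/def2-TZVP gives 23.2 kcal/mol.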